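`C[N+:8](C)([CH2:5][CH3:7])[CH-:6]C1CC1`

The cationic nitrogen N8 in `C[N+:8](C)([CH2:5][CH3:7])[CH-:6]C1CC1>>[CH2:7]=[CH2:5].C[N:8](C)[CH2:6]C1CC1` bears two methyl groups, an ethyl group through C5, and C6, the formally anionic carbon, which holds one hydrogen and a cyclopropyl group.

The step drawn here, read from left to right, is an alpha',beta elimination of a free ammonium ylide over five centres, the ylide carbon taking the beta hydrogen, giving an alkene and a tertiary amine.

Where does the moving hydrogen start? H7 sits on C7, the methyl end of the ethyl group, and C7 is joined to C5, the methylene carbon on N8.

Which bonds change? H7 passes from C7 to C6: H7-C7 breaks and H7-C6 forms. C5-N8 breaks as well, and C7-C5 rises to a double bond.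

What comes out? C7 and C5 leave as ethene, `C=C`. N8 and C6 end up in the neutral amine `C[N:8](C)[CH2:6]C1CC1`, where C6 holds two hydrogens and the formal charges of the ylide are gone.

The barriers told here are electronic energies, all at B3LYP-D3(BJ)/def2-SVP; barriers are heights above the reactant at its lowest located minimum; nothing was optimised in a solvent model: the gas-phase geometries are kept, and the energy in such a model is computed on them as they are.

This step's barrier stands at 12.1 kcal/mol in a conductor-like polarizable continuum model of acetonitrile and at 13.9 kcal/mol in the SMD (solvation model based on density) continuum model of acetonitrile; that makes a shift of +1.8 kcal/mol.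

In the class as counted, 35 steps, the shifts centre on a median of +1.5 kcal/mol, with eight of ten inside +1.0 kcal/mol to +1.7 kcal/mol; this step belongs to those counted and lies above that span.

Where a further step of this class comes in, the barrier in the conductor-like model of acetonitrile plus 1.5 kcal/mol serves as the estimate of the one in the SMD model of acetonitrile; the margin on that is 0.5 kcal/mol, the farthest that the span runs from its median; the margin is as wide as the shift scatters in the class and says nothing of a model's accuracy.

With this step's own numbers the rule reads 12.1 kcal/mol plus 1.5 kcal/mol, or 13.6 kcal/mol, while the SMD model of acetonitrile gives 13.9 kcal/mol, so that 0.3 kcal/mol lies between the two, inside the margin; had nothing been added, 1.8 kcal/mol would lie between the two; the margin goes by the span's longer side, so a step past the end that lies nearer the median may still be inside it.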